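`CC[C:7](/[CH:6]=[N:1]/c1ccccc1OC)=[N+:9]=[N-:5]`

Groups at the reacting atoms, read off the drawing: an ethyl group on the diazo carbon C7, one hydrogen on the imine carbon C6, and an ortho-methoxyphenyl group on the imine nitrogen N1, as in `CC[C:7](/[CH:6]=[N:1]/c1ccccc1OC)=[N+:9]=[N-:5]>>CC[c:7]1[cH:6][n:1](-c2ccccc2OC)[n:5][n:9]1`. The step drawn here, read from left to right, is a ring closure of an alpha-diazoimine to a 1,2,3-triazole. On that aryl ring, the methoxy group sits on the carbon next to the one bonded to N1. The reactant is an open chain that runs N1, C6, C7, N9, N5. A double bond joins N1 and C6, and a single bond joins C6 and C7. C7 is double-bonded to N9, and N9 to N5. N9 carries the formal plus charge, and the terminal N5 carries the formal minus charge. N1 and N5 are the two ends of the chain. One bond forms: N1-N5, and it closes the chain. N1-C6 drops to a single bond. C6-C7 rises to a double bond, and C7-N9 drops to a single bond. The product, `CC[c:7]1[cH:6][n:1](-c2ccccc2OC)[n:5][n:9]1`, holds a five-membered ring of two carbons and three nitrogens, and it carries no formal charges. In it N1 bears the aryl group and is bonded to both C6 and N5, C7 bears the ethyl group, C6 bears its hydrogen, and N5 and N9 bear no substituent. The two barriers told here count from the minimum at the reactant end of the path; in this class one molecule passes through the saddle point; all at B3LYP-D3(BJ)/def2-SVP in the gas phase, the geometries and harmonic frequencies too. Zero-point energy is what a molecule's vibrations keep at absolute zero; a barrier takes in its change from starting point to saddle point. A barrier of 5.3 kcal/mol with zero-point energy stands beside this step's electronic barrier of 5.5 kcal/mol: the correction is -0.2 kcal/mol. The median of the corrections over 39 counted steps of this class is -0.2 kcal/mol; between -0.3 kcal/mol and -0.1 kcal/mol lie four of five; the step told here lies inside that range. On a further step of the class take 0.2 kcal/mol off the electronic barrier and keep a margin of 0.1 kcal/mol: that held in at least four of five counted steps. For this step the median correction gives 5.3 kcal/mol, the computed barrier 5.3 kcal/mol: a gap of 0.0 kcal/mol, inside the margin.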